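Notes to self on the carbamoyl shift, starting with what the forecaster could see and what it could not. It had the two drawn structures, `C/[CH:4]=[C:2](\C)[N:1](C)[C:5](N)=O` going to `C[CH:4]([C:5](N)=O)/[C:2](C)=[N:1]/C`, the list of bonds that change, and the method and medium. It had no number from the calculation: no energy, no length, no bond order.

What anyone can read off the drawings. In the reactant N1 carries a methyl group, the alkene carbon C2 and the carbonyl carbon C5. C5 also bears an oxygen and an amino group. C2 is double-bonded to C4, and each of these two carbons has a methyl group. In the product C5 sits on C4 and is gone from N1. The bond C5-C4 forms. The bond N1-C5 breaks. N1-C2 rises to a double bond. C2-C4 drops to a single bond. No proton moves and no second molecule takes part. The reacting atoms N1, C2, C4 and C5 make up a ring of four atoms at the transition state.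

Now the forecast, retold briefly. The forecaster reasoned that C5 must be partly bonded to both N1 and C4 at once. It reasoned that the angles in the small ring would be badly compressed, and that the amide-type bonding between N1 and C5 would be given up on the way. The forecaster thought that a push of electron density from C4 toward the carbonyl carbon would help somewhat, but it still expected a costly step. For the geometry, the forecaster argued that N1-C5 is strong and partly double and so should stretch only a limited way by the time the new bond starts. The forming bond was therefore expected to be the longer of the two. The forecaster judged the two ends of the path to be of roughly equal stability, so it expected a saddle point neither near the reactant nor near the product.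

On to the calculation, geometry to begin with. The forming bond is found as C5-C4 at 1.98 Å at the transition state, on its way to C5-C4 at 1.54 Å at the product end of the path. The blind forecast of 2.05 Å for C5-C4 at the transition state came out 0.07 Å too long, which counts as a hit. The breaking bond starts as N1-C5 at 1.39 Å at the reactant end of the path, and the optimised saddle point has N1-C5 at 1.60 Å at the transition state. For this second distance, the forecast of 1.95 Å for N1-C5 came out 0.35 Å too long.

Next question: how far have the bonds come? A convention to write down once: bond orders are Wiberg bond orders in the IAO basis and charges are IAO charges, at B3LYP-D3(BJ)/def2-SVP. The two bonds at C5 show a bond order of 0.47 for C5-C4 at the transition state and a bond order of 0.72 for N1-C5. The other two ring bonds show a bond order of 1.55 for N1-C2 and a bond order of 1.21 for C2-C4. In terms of progress, C5-C4 stands at 50% of its change in bond order, and N1-C5 stands at 36% of its change in bond order. As a single figure, on average the two forming and breaking bonds stand at 43% of their change in bond order. The same analysis yields a synchronicity of 0.84 at the transition state. Regarding where the saddle point lies along the path, the blind forecast that the transition state would be central holds: the saddle point is central.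

The energies remain. The convention for them: barriers are counted from the minimum at the reactant end of the path; unless something else is named they are given in electronic energy, in the gas phase, at M06-2X/def2-TZVP//B3LYP-D3(BJ)/def2-SVP. The two minima are separated by a reaction energy of 1.6 kcal/mol in electronic energy between the minima at the two ends of the path at M06-2X/def2-TZVP//B3LYP-D3(BJ)/def2-SVP in the gas phase. The climb to the four-atom ring comes out as a 58.3 kcal/mol barrier in electronic energy above the minimum at the reactant end of the path at M06-2X/def2-TZVP//B3LYP-D3(BJ)/def2-SVP in the gas phase. The blind forecast of 38.0 kcal/mol for the barrier in electronic energy above the minimum at the reactant end of the path at M06-2X/def2-TZVP//B3LYP-D3(BJ)/def2-SVP in the gas phase came out 20.3 kcal/mol too low.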